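Let us begin at the reactant end of the path, where every bond stands as drawn, and put the whole step on the board: `C[C@@H:9]1[CH:5]=[C:3](c2cccnc2)[O:8]1>>C/[CH:9]=[CH:5]/[C:3](c1cccnc1)=[O:8]`. The step drawn here, read from left to right, is a four-electron ring opening of a 2H-oxete. The molecule on the left holds a four-membered ring with one oxygen in it. Let us walk round that ring. O8 is singly bonded to C3, C3 is double-bonded to C5, C5 is singly bonded to C9, and C9 is singly bonded back to O8. C3 carries the pyridine ring. C5 carries one hydrogen. C9 carries one hydrogen and the methyl group, and it is the one stereocentre on the left.

Now we read the right side of the arrow. The ring of four is gone. We have an open chain that runs from the methyl group through C9 and C5 to C3, and O8 hangs on C3 alone as a carbonyl oxygen. The double bond between C9 and C5 is drawn trans, with the methyl group and C3 on opposite sides. C3 still carries the pyridine ring, and the stereocentre of the left side is gone.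

We can now write down what has to happen across the arrow. O8-C9 breaks. O8-C3 rises to a double bond. C5-C9 rises to a double bond. C3-C5 drops to a single bond. That makes four bonds in all. The one bond lost outright is O8-C9, and that is the bond we follow along the path.

We need two conventions on the board. For the energies, what follows is electronic energy at B3LYP-D3(BJ)/def2-SVP in the gas phase wherever nothing else is named, with each barrier counted from the minimum at the reactant end of the path. For the bonds, by bond order is meant the Wiberg bond order in the IAO basis.

What do we find at O8-C9 on the climb? At 49% of the stretch of the path in which the bonds change the electronic energy at B3LYP-D3(BJ)/def2-SVP in the gas phase is 22.7 kcal/mol above the minimum at the reactant end of the path, with O8-C9 at 1.95 Å (bond order 0.54). Where does the transition state lie? The transition state comes at 51% of the stretch of the path in which the bonds change, and judged by how far the bond changes have come, the transition state is central. How high does that saddle point stand? The calculation finds a barrier in electronic energy above the minimum at the reactant end of the path at B3LYP-D3(BJ)/def2-SVP in the gas phase that comes to 22.8 kcal/mol, and right beside it stands a barrier in electronic energy above the minimum at the reactant end of the path at ωB97M-V/def2-TZVP//B3LYP-D3(BJ)/def2-SVP in the gas phase that comes to 25.2 kcal/mol. How many stages does the path have? The path has a single stage. At what point does O8-C9 reach the midpoint of its change? O8-C9 reaches half of its change at 54% of the stretch of the path in which the bonds change.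

Then we return to O8-C9: at 74% of the stretch of the path in which the bonds change the electronic energy at B3LYP-D3(BJ)/def2-SVP in the gas phase is 18.8 kcal/mol above the minimum at the reactant end of the path, with O8-C9 at 2.11 Å (bond order 0.26). The point at 74% of that stretch is not the path's end: its energy stands 45.3 kcal/mol above the minimum at the product end of the path. For the step as a whole we have a -26.5 kcal/mol reaction energy in electronic energy between the minima at the two ends of the path at B3LYP-D3(BJ)/def2-SVP in the gas phase.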